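How can one saddle point carry several barriers, and which one is the barrier of this step?

In `CC(C)(C)[CH:4]=[N+:2]=[N-:5].C[C:7]#[CH:8]>>CC(C)(C)[C@H:4]1[N:2]=[N:5][CH:8]=[C:7]1C` the two bonds to make are C4-C7 and N5-C8. Read the partners atom by atom. C4 carries the tert-butyl group and is bonded to N2, and N2 is bonded to N5. C7 carries the methyl group, and C8 is the alkyne end that bears hydrogen. The C4-N2 double bond drops to a single bond. C7-C8 is drawn triple on the left and double on the right. The atoms C4, N2, N5, C8 and C7 close a ring of five atoms.

As drawn, from left to right, this step is a 1,3-dipolar cycloaddition of a diazo compound to an alkyne.

Now your question can be split into smaller ones. How high is the saddle point? Counted from what? What happens to that number on the same structures at other levels? And what happens in a continuum solvent?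

A first number needs a convention, so let us fix one: the setting, unless another is named: electronic energy, ωB97M-V/def2-TZVP//B3LYP-D3(BJ)/def2-SVP, the gas phase, with a barrier measured from the separated molecules. On that footing the calculation finds a 17.7 kcal/mol barrier at ωB97M-V/def2-TZVP//B3LYP-D3(BJ)/def2-SVP in the gas phase, in electronic energy, above the separated molecules.

Two molecules can gather before they react, though, and that second starting point brings a 21.2 kcal/mol barrier at ωB97M-V/def2-TZVP//B3LYP-D3(BJ)/def2-SVP in the gas phase, in electronic energy, above the complex of the two partners.

How far apart do the two zeros lie? Counted from the complex of the two partners the barrier in electronic energy at B3LYP-D3(BJ)/def2-SVP in the gas phase is 4.9 kcal/mol higher than counted from the separated molecules. Keep basis-set superposition in mind: with a double-zeta basis, partners that sit close use each other's basis functions, so the complex and the saddle point both come out a few kcal/mol too low relative to the separated molecules.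

Now for the next question. Hold the structures still and change only the level. Keeping the structures of the saddle point and of the minima on both sides as B3LYP-D3(BJ)/def2-SVP gave them, the barrier in electronic energy above the separated molecules in the gas phase is 14.2 kcal/mol at B3LYP-D3(BJ)/def2-SVP, 16.7 kcal/mol at B3LYP-D3(BJ)/def2-TZVP, 17.5 kcal/mol at M06-2X/6-311+G(d,p), 15.9 kcal/mol at M06-2X/6-31G(d) and 17.7 kcal/mol at ωB97M-V/def2-TZVP.

Each of these can be read against the level that produced the geometries. Start with the same functional: set against B3LYP-D3(BJ)/def2-SVP, B3LYP-D3(BJ)/def2-TZVP//B3LYP-D3(BJ)/def2-SVP raises the barrier, counted from the separated molecules, by 2.5 kcal/mol; both barriers are in electronic energy in the gas phase. Then take the second functional, in its two basis sets. For the first of these, set against B3LYP-D3(BJ)/def2-SVP, M06-2X/6-31G(d)//B3LYP-D3(BJ)/def2-SVP raises the barrier, counted from the separated molecules, by 1.7 kcal/mol; both barriers are in electronic energy in the gas phase. For the second, set against B3LYP-D3(BJ)/def2-SVP, M06-2X/6-311+G(d,p)//B3LYP-D3(BJ)/def2-SVP raises the barrier, counted from the separated molecules, by 3.3 kcal/mol; both barriers are in electronic energy in the gas phase.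

Last comes the medium, with two continuum models for each of two solvents. For the first solvent, going from the gas phase to a conductor-like polarizable continuum model of acetonitrile at B3LYP-D3(BJ)/def2-SVP, in electronic energy, raises the barrier, counted from the separated molecules, by 1.5 kcal/mol. With its second model, going from the gas phase to the SMD (solvation model based on density) continuum model of acetonitrile at B3LYP-D3(BJ)/def2-SVP, in electronic energy, raises the barrier, counted from the separated molecules, by 1.2 kcal/mol. For the other solvent, going from the gas phase to a conductor-like polarizable continuum model of toluene at B3LYP-D3(BJ)/def2-SVP, in electronic energy, moves the barrier, counted from the separated molecules, by 0.9 kcal/mol: the two values count as about the same. With its second model, going from the gas phase to the SMD (solvation model based on density) continuum model of toluene at B3LYP-D3(BJ)/def2-SVP, in electronic energy, moves the barrier, counted from the separated molecules, by 1.0 kcal/mol: the two values count as about the same.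

So where does the step lead once the ring is closed?

The step has a reaction energy of -53.4 kcal/mol at ωB97M-V/def2-TZVP//B3LYP-D3(BJ)/def2-SVP in the gas phase, in electronic energy, between the minima at the two ends of the path.

It also has a reaction energy of -50.1 kcal/mol at B3LYP-D3(BJ)/def2-SVP in the gas phase, in electronic energy, between the minima at the two ends of the path.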